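Let us begin with the bonds that change, and you can read them straight off the drawing.

`C[CH:4](N)[NH:5][C:7](C)(C)[CH2:2]C>>C/[C:4](N)=[NH+:5]\[C-:7](C)C.C[CH3:2]`

On the left you have one open-chain molecule. N5 is a secondary amine nitrogen that joins two carbons. One is C4, which carries a methyl group, a primary amino group and the hydrogen H4. The other is C7, a carbon with two methyl groups and an ethyl group, and C2 is the methylene carbon of that ethyl group. What has to happen to reach the right-hand side? C7-C2 breaks and the ethyl group leaves C7. C4-H4 breaks as well. C2-H4 forms, which turns the departing ethyl group into ethane. The fragment that stays behind is drawn with a double bond between C4 and N5, a positive formal charge on N5 and a negative formal charge on C7.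

Where do the two product molecules end up? In the calculation, at the product end of the path the product molecules lie side by side in one complex.

How far has each bond come at the three places on the path?

Reactant end of the path, transition state, product end: in that order, the Wiberg orders (IAO basis, at B3LYP-D3(BJ)/def2-SVP) of the bonds that change: C2-H4 0.00, 0.46, 0.95; C7-C2 0.96, 0.28, 0.00; C4-H4 0.93, 0.47, 0.01; C7-N5 0.99, 1.34, 1.33.

Notice that the hydrogen H4 sits in two of these bonds, once with C4, the carbon next to both nitrogens, and once with C2, the methylene carbon of the ethyl group. Which motion carries the molecule over the top? A frequency analysis shows that the transition state has a single imaginary frequency of 1499i cm-1; of the stretching of the three forming and breaking bonds in that mode C2-H4 and C4-H4 make up the largest shares, 51% and 49%.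

Now turn from the bonds to the atoms. What does each labelled atom carry at the same three places?

Atom by atom, the IAO charge, at B3LYP-D3(BJ)/def2-SVP, in e at the reactant end of the path, then at the transition state, then at the product end: C7 0.15, 0.11, -0.04; C2 -0.24, -0.42, -0.37; H4 0.12, 0.12, 0.13; C4 0.11, 0.07, 0.03; N5 -0.42, -0.24, -0.12.

Which atom changes toward the negative side? Look at the methylene carbon of the ethyl group: among the named atoms C2 has become more negative by 0.18 e on the way to the transition state, more than any other. And on the positive side? Look at the amine nitrogen between C4 and C7: among the named atoms N5 has become more positive by 0.18 e on the way to the transition state, more than any other. How much of the whole change is already there at the top? By the computed charges, about half of the shift in charge on the named atoms is done by the transition state.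

One question is left: how high is the climb? For this step the calculation gives a barrier of 85.1 kcal/mol in electronic energy above the minimum at the reactant end of the path at ωB97M-V/def2-TZVP//B3LYP-D3(BJ)/def2-SVP in the gas phase.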